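The forecaster could see the structures, the bonds that change, the level, the medium and what was asked, and it could see no number of the calculation. The step as drawn is `CCO[C:1]1=[C:4](C#N)[C@@H:2]2O[C@H:5]1[CH:7]=[CH:6]2>>CCO[c:1]1[c:4](C#N)[cH:2]o[cH:5]1.[CH:6]#[CH:7]`. The step drawn here, read from left to right, is a retro-Diels-Alder loss of an alkyne from a 7-oxanorbornadiene to a furan.

In `CCO[C:1]1=[C:4](C#N)[C@H:2]2[CH:6]=[CH:7][C@@H:5]1O2` the atoms C2 and C5 are the two bridgeheads. One bridge between them is the oxygen atom, a second runs through C6 and C7, and a third runs through C1 and C4. C1 carries the ethoxy group and C4 the cyano group, and neither group stands on a bridgehead. The cyano-bearing C4 is bonded to C2, and the ethoxy-bearing C1 is bonded to C5. The bonds that break are C2-C6 and C5-C7, both single bonds from a bridgehead into the two-carbon bridge. With both gone, C6 and C7 leave as `[CH:6]#[CH:7]`. The other product, `CCO[c:1]1[cH:5]o[cH:2][c:4]1C#N`, has a five-membered ring of four carbons and one oxygen. In the drawn product C2-C4 and C1-C5 rise to double bonds, C4-C1 drops to a single bond, and C7-C6 rises to a triple bond.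

From this drawing the forecaster reasoned that the furan ring would be the main driving force. It expected the fragmentation to be easier than that of an all-carbon bicycle with no such payoff. The forecaster argued that the cyano group next to C2 should make C2-C6 marginally more willing to stretch. It expected C2-C6 to end up a little longer than C5-C7 at the transition state. The forecaster reasoned that the furan ring and the triple bond would have to develop at once, which would keep the transition state from being very early. It concluded that the transition state would be central.

In the optimised reactant the calculation has C2-C6 measuring 1.55 Å at the reactant end of the path and C5-C7 measuring 1.55 Å. The path runs in one stage. The saddle point on it has C2-C6 measuring 2.15 Å at the transition state. The forecast of 2.22 Å for C2-C6 came out 0.07 Å too long, which counts as a hit. At the other bridgehead the optimised structure shows C5-C7 measuring 2.24 Å. The forecast of 2.17 Å for C5-C7 came out 0.07 Å too short, which counts as a hit. C5-C7 at the transition state, 2.24 Å, is longer than C2-C6, 2.15 Å. The blind forecast that C2-C6 would be the longer of the two does not hold.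

The next question is how the electrons are shared at this point. By bond order is meant the Wiberg bond order in the IAO basis, by charge the IAO charge, at B3LYP-D3(BJ)/def2-SVP. The bond order of C2-C6 at the transition state, 0.38, and that of C5-C7, 0.34, are about the same. In the ring, the computed structure has a bond order of 1.24 for C2-C4 at the transition state and a bond order of 1.28 for C1-C5. Between C4 and C1 stands a bond order of 1.33 for C4-C1, and the leaving two-carbon unit has a bond order of 2.52 for C7-C6. The charge on one bridgehead runs from C2 with a charge of 0.10 e at the reactant end of the path to C2 with a charge of 0.08 e at the transition state. On the other it runs from C5 with a charge of 0.07 e at the reactant end of the path to C5 with a charge of 0.02 e at the transition state. In the leaving unit the calculation has C6 with a charge of -0.15 e at the reactant end of the path and C6 with a charge of -0.22 e at the transition state, and beside that atom stand C7 with a charge of -0.16 e at the reactant end of the path and C7 with a charge of -0.21 e at the transition state.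

How far has each breaking bond come? C2-C6 has covered 61% of the way to its product bond order, and C5-C7 has covered 65% of the way to its product bond order. The structure has a synchronicity of 0.96 at the transition state, and the two breaking bonds have made 63% of their change in bond order on average at the transition state. The blind forecast that the transition state would be central does not hold: the saddle point is late.

Energies come next. Barriers are counted from the reactant at its lowest located minimum; unless something else is named they are given in electronic energy, in the gas phase, at ωB97M-V/def2-TZVP//B3LYP-D3(BJ)/def2-SVP. The whole step, from one side to the other, carries a 24.7 kcal/mol reaction energy in electronic energy between the separate, relaxed molecules of the two sides at ωB97M-V/def2-TZVP//B3LYP-D3(BJ)/def2-SVP in the gas phase. What remains is the height of the climb to the transition state. The barrier in electronic energy above the reactant at its lowest located minimum in the gas phase, always with the saddle point and the minima on both sides as optimised at B3LYP-D3(BJ)/def2-SVP, comes to 42.5 kcal/mol at B3LYP-D3(BJ)/def2-SVP, 46.7 kcal/mol at M06-2X/6-31G(d), 47.7 kcal/mol at PBE0-D3(BJ)/def2-TZVP, 49.5 kcal/mol at ωB97X-D/def2-SVP and 47.4 kcal/mol at ωB97M-V/def2-TZVP. The blind forecast of 30.0 kcal/mol for the barrier in electronic energy above the reactant at its lowest located minimum at ωB97M-V/def2-TZVP//B3LYP-D3(BJ)/def2-SVP in the gas phase came out 17.4 kcal/mol too low.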